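Which bonds have to be made and broken in `C[C:1](=O)[C@@:2]1(C2CCCC2)[CH:9]=[CH:6][CH:8]=[CH:5]1>>C[C:1](=O)[C@@H:9]1[C:2](C2CCCC2)=[CH:5][CH:8]=[CH:6]1`, and what should I allow for on its barrier?

Take the two sigma bonds at the centre of the change: C1-C9 is the new bond, and C1-C2 is the bond that breaks. As drawn, from left to right, this step is a [1,5]-sigmatropic shift of an acyl group around a cyclopentadiene ring.

Now read the reactant, `C[C:1](=O)[C:2]1(C2CCCC2)[CH:9]=[CH:6][CH:8]=[CH:5]1`, atom by atom. Its five-membered ring runs C2, C9, C6, C8, C5 and back to C2. C2 is the one ring atom with four single bonds. It bears no hydrogen and carries two substituents: the acetyl group, attached through its carbonyl carbon C1, and a cyclopentyl group. The four other ring atoms each carry one hydrogen and make up the diene, with C9-C6 and C8-C5 as its double bonds and C6-C8 as the single bond between them.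

The acetyl group leaves C2 and attaches to C9, a ring neighbour of C2, with its methyl group and carbonyl oxygen untouched. The cyclopentyl group stays on C2, and the hydrogen on C9 stays on C9. The double bonds of the ring shift as well. C9-C6 drops to a single bond, and C8-C5 drops to a single bond. C2-C5 rises to a double bond, and C6-C8 rises to a double bond.

The product, `C[C:1](=O)[C@H:9]1[CH:6]=[CH:8][CH:5]=[C:2]1C1CCCC1`, is an isomer of the reactant. Its one ring atom with four single bonds is now C9, which bears the acetyl group and a hydrogen. The neighbours of C9 are all different, so C9 is a stereocentre, and C2 now holds the cyclopentyl group as its one substituent.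

Geometries from B3LYP-D3(BJ)/def2-SVP; on them electronic energies in the gas phase, barriers from the reactant at its lowest located minimum. +2.7 kcal/mol: by so much this step's barrier moves from B3LYP-D3(BJ)/def2-SVP, 19.8 kcal/mol, to ωB97M-V/def2-TZVP, 22.5 kcal/mol. Of its class 136 steps are computed alike: for them that move has a median of +2.2 kcal/mol, and eight of ten lie between 0.0 kcal/mol and +3.3 kcal/mol: this step lies inside that span. In eight of ten or more of these steps the class's median, added to the barrier at B3LYP-D3(BJ)/def2-SVP, gave the barrier at ωB97M-V/def2-TZVP to within 2.2 kcal/mol: on a next step of the class computed alike allow for that much. On this step itself 19.8 kcal/mol with the median added gives 22.0 kcal/mol, 0.5 kcal/mol from the 22.5 kcal/mol at ωB97M-V/def2-TZVP: within that allowance; with nothing added the two barriers lie 2.7 kcal/mol apart; this step is one of the 136 steps counted.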